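`O=[C:8]=[CH:4]Cl.Fc1cc(F)cc([CH:6]=[O:5])c1>>O=[C:8]1[C@@H:4](Cl)[C@@H:6](c2cc(F)cc(F)c2)[O:5]1`

`O=[C:8]=[CH:4]Cl.Clc1ccccc1[CH:6]=[O:5]>>O=[C:8]1[C@@H:4](Cl)[C@@H:6](c2ccccc2Cl)[O:5]1`

The two reactions drawn here belong to one class: read from left to right, each is a [2+2] cycloaddition of a ketene with a carbonyl compound to a beta-lactone.

Same in both the 3,5-difluorophenyl member and the 2-chlorophenyl member: the ketene, chloroketene. Its C8 carries the ketene oxygen, and its C4 carries chlorine and hydrogen. The partner in each is an aldehyde: C6 is the carbonyl carbon, carrying hydrogen and an aryl ring, and O5 is its oxygen. The bond changes are the same in both. C4-C6 forms, a new carbon-carbon bond. C8-O5 forms, a new carbon-oxygen bond. C4-C8 drops to a single bond, C6-O5 drops to a single bond, and no bond breaks outright. The one group that differs is the aryl ring, and it sits directly on C6, an atom that gains a bond. In the 3,5-difluorophenyl member the ring has fluorine on both carbons meta to C6. In the 2-chlorophenyl member it has one chlorine, on a ring carbon ortho to C6. Each product is a beta-lactone, a four-membered ring of three carbons and one oxygen. The ring runs C8, C4, C6, O5 and back to C8; chlorine stays on C4, the aryl ring on C6, and C8 keeps its carbonyl oxygen.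

Gaps of 1.0 kcal/mol or less are left uncalled; no structure is optimised anew for either level: the geometries are those of B3LYP-D3(BJ)/def2-SVP; a barrier means, for both members, the height above the separated molecules; the kind of energy and the medium stay the same throughout: electronic energy, in the gas phase.

The barriers at M06-2X/def2-TZVP are 19.3 kcal/mol for the 3,5-difluorophenyl member and 17.3 kcal/mol for the 2-chlorophenyl member; the 2-chlorophenyl member's is the lower by 2.0 kcal/mol.

At ωB97M-V/def2-TZVP the calculation gives 19.1 kcal/mol for the 3,5-difluorophenyl member and 17.0 kcal/mol for the 2-chlorophenyl member: the two lie 2.1 kcal/mol apart, and the 2-chlorophenyl member has the lower barrier.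

The change from M06-2X/def2-TZVP to ωB97M-V/def2-TZVP moves the 3,5-difluorophenyl member's barrier by -0.2 kcal/mol and the 2-chlorophenyl member's by -0.3 kcal/mol; with its sign, as the 2-chlorophenyl member's barrier less the 3,5-difluorophenyl member's, the gap reads -2.0 kcal/mol and then -2.1 kcal/mol: a move of 0.1 kcal/mol.

Over 461 counted pairs, made of 357 reactions of this class, a single barrier moves by a median of 1.0 kcal/mol, the gap of a pair by a median of 0.2 kcal/mol, signs left aside; eight of ten gaps keep within 0.6 kcal/mol; the order that is called at M06-2X/def2-TZVP, in 335 pairs, stands at ωB97M-V/def2-TZVP in 322, is turned round in none and is too close to call in 13; the count holds this pair too.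

Where a further pair of the class comes in, the estimate of the gap at ωB97M-V/def2-TZVP is the gap at M06-2X/def2-TZVP, to within 0.6 kcal/mol in eight cases of ten; a single barrier is another matter: its median move, 1.0 kcal/mol, is at least twice the gap's, 0.2 kcal/mol; these numbers are on the change of level alone, not on how true either level is.

Here the gap moves by 0.1 kcal/mol and so lies within the 0.6 kcal/mol that eight of ten keep; the pair's order holds: the 2-chlorophenyl member has the lower barrier at M06-2X/def2-TZVP and at ωB97M-V/def2-TZVP.

How often such an estimate holds was counted on some computed cases of the class; for further cases it may hold less often.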